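`COC(=O)[C:8](C)=[N+:3]=[N-:6].C[C:9]#[C:2]c1ncco1`

What barrier does this step have, and how far does the number differ from level to level of theory while the optimised structures stay in place?

The bonds change in a ring of five reacting atoms at the saddle point, C8, N3, N6, C9 and C2, in the reaction `COC(=O)[C:8](C)=[N+:3]=[N-:6].C[C:9]#[C:2]c1ncco1>>COC(=O)[C@:8]1(C)[N:3]=[N:6][C:9](C)=[C:2]1c1ncco1`. As drawn, from left to right, this step is a 1,3-dipolar cycloaddition of a diazo compound to an alkyne. In the diazo compound `COC(=O)[C:8](C)=[N+:3]=[N-:6]`, C8 carries an ester group and a methyl group, and the chain runs on from C8 through N3 to N6, with a formal positive charge on N3 and a formal negative charge on N6. In the alkyne `C[C:9]#[C:2]c1ncco1`, a triple bond joins C9, which bears a methyl group, to C2, which bears a five-membered ring holding one oxygen and one nitrogen. Reading across the arrow, two bonds form: C8-C2 and N6-C9. C8-N3 drops to a single bond, and C2-C9 drops to a double bond. In the product `COC(=O)[C@:8]1(C)[N:3]=[N:6][C:9](C)=[C:2]1c1ncco1`, C8 carries four single bonds, to the ester carbon, the methyl carbon, N3 and C2.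

The saddle point and the minima on both sides were optimised at B3LYP-D3(BJ)/def2-SVP in the gas phase. Every other level in this answer is a single point on those structures. How high is the barrier at each level? What reaction energy goes with it, and what is the shift against the level of the optimisation?

The level of the optimisation comes first. Unless something else is named, barriers are counted from the complex of the two partners and given in electronic energy, in the gas phase, at B3LYP-D3(BJ)/def2-SVP. The step faces a barrier that comes to 23.0 kcal/mol in electronic energy above the complex of the two partners at B3LYP-D3(BJ)/def2-SVP in the gas phase. Across the step the calculation finds a -40.2 kcal/mol reaction energy in electronic energy between the minima at the two ends of the path at B3LYP-D3(BJ)/def2-SVP in the gas phase.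

The next level keeps the functional and changes the basis set. A single point there yields a barrier that comes to 23.6 kcal/mol in electronic energy above the complex of the two partners at B3LYP-D3(BJ)/def2-TZVP//B3LYP-D3(BJ)/def2-SVP in the gas phase. Across the step it brings a -37.2 kcal/mol reaction energy in electronic energy between the minima at the two ends of the path at B3LYP-D3(BJ)/def2-TZVP//B3LYP-D3(BJ)/def2-SVP in the gas phase. Going from B3LYP-D3(BJ)/def2-SVP to B3LYP-D3(BJ)/def2-TZVP//B3LYP-D3(BJ)/def2-SVP, in electronic energy in the gas phase, moves the barrier, counted from the complex of the two partners, by 0.6 kcal/mol: the two values count as about the same.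

Then the basis set stays and the functional changes. This single point yields a barrier that comes to 26.0 kcal/mol in electronic energy above the complex of the two partners at M06-2X/def2-TZVP//B3LYP-D3(BJ)/def2-SVP in the gas phase. For the whole step it brings a -40.8 kcal/mol reaction energy in electronic energy between the minima at the two ends of the path at M06-2X/def2-TZVP//B3LYP-D3(BJ)/def2-SVP in the gas phase. Going from B3LYP-D3(BJ)/def2-SVP to M06-2X/def2-TZVP//B3LYP-D3(BJ)/def2-SVP, in electronic energy in the gas phase, raises the barrier, counted from the complex of the two partners, by 3.0 kcal/mol.

The final level returns to the basis set of the optimisation and takes a third functional. Here the step faces a barrier that comes to 25.2 kcal/mol in electronic energy above the complex of the two partners at ωB97X-D/def2-SVP//B3LYP-D3(BJ)/def2-SVP in the gas phase. Its end points are separated by a -47.3 kcal/mol reaction energy in electronic energy between the minima at the two ends of the path at ωB97X-D/def2-SVP//B3LYP-D3(BJ)/def2-SVP in the gas phase. Going from B3LYP-D3(BJ)/def2-SVP to ωB97X-D/def2-SVP//B3LYP-D3(BJ)/def2-SVP, in electronic energy in the gas phase, raises the barrier, counted from the complex of the two partners, by 2.2 kcal/mol.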